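`Cl[C:3]#[N+:8][O-:1].CSC1=CC(=O)[CH:5]=[CH:2]C1=O`

The bonds I have to make are C3-C5 and O1-C2, and the reaction that asks for them is `Cl[C:3]#[N+:8][O-:1].CSC1=CC(=O)[CH:5]=[CH:2]C1=O>>CSC1=CC(=O)[C@@H:5]2[C:3](Cl)=[N:8][O:1][C@@H:2]2C1=O`. No bond has to break outright. C3-N8 is drawn triple on the left and double on the right. C5-C2 is drawn double on the left and drops to a single bond on the right. The step drawn here, read from left to right, is a 1,3-dipolar cycloaddition of a nitrile oxide to an alkene.

Now I read the atoms. C3 carries the chlorine. N8 stands between C3 and O1, with a formal positive charge on N8 and a formal negative charge on O1. On the right neither atom carries a formal charge. The other partner is a six-membered ring with two carbonyl groups and a methylthio group. C5 and C2 are ring neighbours, each with one hydrogen, and each is bonded to a carbonyl carbon. The second carbon-carbon double bond of that ring, on the carbon with the methylthio group, is drawn alike on both sides. The two carbonyl groups are drawn alike on both sides too. C3 goes to C5 and O1 goes to C2, so a new ring of five atoms closes: C3, N8, O1, C2, C5. It shares C5-C2 with the six-membered ring. I commit to that reading: two new bonds, one new ring.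

The connections are settled. Now I follow the path, and I fix my terms. The setting, unless another is named: electronic energy, B3LYP-D3(BJ)/def2-SVP, the gas phase, with a barrier measured from the complex of the two partners. The charges are IAO charges and the bond orders are of Wiberg's kind, in the IAO basis.

I look at the gaps C3-C5 and O1-C2. Once 3% of the stretch of the path in which the bonds change lies behind, the electronic energy at B3LYP-D3(BJ)/def2-SVP in the gas phase has come to 5.1 kcal/mol above the complex of the two partners; C3-C5 measures 2.57 Å (bond order 0.06), O1-C2 measures 2.60 Å (0.06).

Where does the transition state lie? 31% of the stretch of the path in which the bonds change lies before the transition state. Is it early or late? Early or late is judged here by the bond orders: on average the two forming bonds have come 24% of their way at the transition state (early under 40%, late over 60%), which makes it early; the place on the way, in per cent of the stretch, is a second measure. Along the path the bonds change in one stage.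

How high is the transition state? The calculation gives an 8.7 kcal/mol barrier at B3LYP-D3(BJ)/def2-SVP in the gas phase, in electronic energy, above the complex of the two partners. Beside it stands an 11.9 kcal/mol barrier at ωB97M-V/def2-TZVP//B3LYP-D3(BJ)/def2-SVP in the gas phase, in electronic energy, above the complex of the two partners.

I return to C3 and C5, and to O1 and C2. Once 98% of the stretch of the path in which the bonds change lies behind, the electronic energy at B3LYP-D3(BJ)/def2-SVP in the gas phase has come to 30.3 kcal/mol below the complex of the two partners; C3-C5 measures 1.55 Å (bond order 0.94), O1-C2 measures 1.62 Å (0.82). The point at 98% of that stretch is not the path's end: its energy stands 5.2 kcal/mol above the minimum at the product end of the path. The step comes out with a reaction energy of -35.5 kcal/mol at B3LYP-D3(BJ)/def2-SVP in the gas phase, in electronic energy, between the minima at the two ends of the path. This step's reaction energy is better taken from ωB97M-V/def2-TZVP, which on the same geometries gives -45.2 kcal/mol.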